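On seeing the two structures, the forecaster thought of a reluctant pairing. The reaction as drawn is `Cl[c:6]1o[cH:9][cH:4][cH:3]1.FC(F)C[CH:2]=[O:5]>>FC(F)C[C@H:2]1[C@@H:9]2O[C@@:6](Cl)([CH:3]=[CH:4]2)[O:5]1`. As drawn, from left to right, this step is a hetero-Diels-Alder reaction of a diene with a heterodienophile. Partner A is `Cl[c:6]1[cH:3][cH:4][cH:9]o1`, which bears C3, C4, C6 and C9, and partner B is `[O:5]=[CH:2]CC(F)F`, which bears C2 and O5.

What has to change? The drawing answers that. Partner A is a ring of five atoms with its oxygen between C6 and C9; C6 bears the chlorine and C9 bears a hydrogen. Partner B ends in the carbonyl group C2-O5, and C2 carries a methylene that leads on to a difluoromethyl end. Two bonds form, C9-C2 and C6-O5. C2-O5 drops to a single bond, C9-C4 and C3-C6 drop to single bonds, and C4-C3 rises to a double bond. In the product C6 is bonded to two oxygens and still holds the chlorine.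

How high should the climb be? The forecaster reasoned that the furan ring would be a reluctant diene. It thought a carbonyl group would be a poor partner for such a ring. The forecaster expected the barrier to stand above that of an ordinary carbon-carbon case.

Which new bond should lead? The forecaster pictured C9 as the natural point of contact with the electrophilic carbon C2. It reasoned that the ring would push electron density out through C9 onto C2. It expected positive character to land on C6, where the ring oxygen and the chlorine lone pairs would both stabilise it. The forecaster concluded that C6-O5 could lag and form late. C9-C2 was expected to be advanced at the saddle point, and C6-O5 was expected to remain considerably longer.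

Where on the path should the saddle point lie? The forecaster pictured one bond running ahead of the other. It assumed the reaction would not be strongly exothermic. It concluded that the transition state would sit in the middle of the path.

Now the height of the climb. What follows is electronic energy at B3LYP-D3(BJ)/def2-TZVP on geometries from B3LYP-D3(BJ)/def2-SVP in the gas phase, with each barrier counted from the separated molecules, wherever nothing else is named. The calculation gives a 25.0 kcal/mol barrier at B3LYP-D3(BJ)/def2-TZVP//B3LYP-D3(BJ)/def2-SVP in the gas phase, in electronic energy, above the separated molecules. The blind forecast of 25.0 kcal/mol for the barrier in electronic energy above the separated molecules at B3LYP-D3(BJ)/def2-TZVP//B3LYP-D3(BJ)/def2-SVP in the gas phase proved exactly right, which counts as a hit. Next comes a reaction energy of 6.7 kcal/mol at B3LYP-D3(BJ)/def2-TZVP//B3LYP-D3(BJ)/def2-SVP in the gas phase, in electronic energy, between the separate, relaxed molecules of the two sides.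

What do the two new bonds measure? The saddle point is endo, and its reacting atoms form a ring of six atoms. The optimised structure has C9-C2 measuring 1.82 Å at the transition state, against C9-C2 measuring 1.57 Å at the product end of the path. The blind forecast of 2.05 Å for C9-C2 at the transition state proved 0.23 Å too long. The oxygen end of the new ring shows C6-O5 measuring 2.05 Å, against C6-O5 measuring 1.44 Å at the product end of the path. The blind forecast of 2.45 Å for C6-O5 at the transition state proved 0.40 Å too long.

Which pair of frontier orbitals lies closer? The two partners bring the HOMO of partner A at -6.3 eV at B3LYP-D3(BJ)/def2-SVP and the LUMO of partner B at -1.2 eV at B3LYP-D3(BJ)/def2-SVP to the encounter. Set side by side, the gap from the HOMO of partner B to the LUMO of partner A at B3LYP-D3(BJ)/def2-SVP, 7.5 eV, is larger than the gap from the HOMO of partner A to the LUMO of partner B at B3LYP-D3(BJ)/def2-SVP, 5.1 eV.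

How much charge has moved by the saddle point? By bond order is meant the Wiberg bond order in the IAO basis, by charge the IAO charge, at B3LYP-D3(BJ)/def2-SVP. In the calculation, partner A has given up 0.32 e of charge at the transition state, and partner B has taken up 0.32 e of charge at the transition state.

And the bonds already present in the two molecules? The ring of partner A shows a bond order of 1.18 for C9-C4 at the transition state, a bond order of 1.21 for C3-C6 and a bond order of 1.62 for C4-C3. The carbonyl group of partner B shows a bond order of 1.32 for C2-O5.

How far have the two new bonds come, and in what sequence? Along the path the bonds change in one stage. The bond order of C6-O5 at the transition state, 0.33, is smaller than that of C9-C2, 0.63. Set against the two ends of the path, C9-C2 stands at 66% of its change in bond order at the transition state, and C6-O5 stands at 36% of its change in bond order. As for the sequence, along the path C9-C2 changes before C6-O5. For the saddle point as a whole, the two forming bonds have made 51% of their change in bond order on average at the transition state. The blind forecast that the transition state would be central holds: this is a central transition state. With the geometries unchanged, a better level, ωB97M-V/def2-TZVP, gives this step a reaction energy of -2.8 kcal/mol. In electronic energy the step is therefore downhill, not uphill.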